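Let us put two drawings on the board and take our time: `[H]/[N:9]=[CH:8]\[C:5](=C)[CH:15](O)[CH3:1]>>O[CH:15]=[CH2:1].C=[C:5]=[CH:8][NH2:9]` on the left, `C[C:10]1=[CH:7][CH:14](O)[NH:3][O:6]1>>[H]/[O+]=[CH:14]\[NH:3][O-:6].C[C:10]#[CH:7]` on the right. We call the left one the first reaction and the right one the second reaction.

We begin on the left. One molecule goes in, `[H]/[N:9]=[CH:8]\[C:5](=C)[CH:15](O)[CH3:1]`. N9 is an imine nitrogen, bearing one hydrogen and doubly bonded to C8. C8 is joined by a single bond to C5, and C5 carries a terminal methylene group through a double bond. The third neighbour of C5 is C15, a carbon with a hydroxyl group, one hydrogen and the methyl group C1. H1 is one of the three hydrogens on C1. We count the bonds to hydrogen while we are here: one on N9, one on C8, two on the methylene group, one on C15, three on C1, one on the hydroxyl oxygen, nine in all.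

Now we follow the atoms. From N9 through C8, C5, C15 and C1 to H1 we pass six atoms, and with H1 passing to N9 the reacting atoms form a ring of six. Two bonds break: C1-H1 breaks, and C15-C5 breaks. One bond forms: N9-H1 forms. The other three bonds of the ring change their order in the drawing: C15-C1 rises to a double bond, C5-C8 rises to a double bond, and C8-N9 drops to a single bond.

Two molecules stand at the end. `O[CH:15]=[CH2:1]` is an enol: C15 keeps its hydroxyl group and is now doubly bonded to C1. `C=[C:5]=[CH:8][NH2:9]` is an allene with an amino group at one end: C5 holds two double bonds, the old one to the methylene group and the new one to C8, and N9 bears two hydrogens, one of them the former H1.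

Each barrier is counted from the minimum at the reactant end of the path; all stand at ωB97M-V/def2-TZVP on geometries from B3LYP-D3(BJ)/def2-SVP in the gas phase. Temperature 298.15 K; zero-point and thermal terms from a frequency calculation at B3LYP-D3(BJ)/def2-SVP. From electronic energy to free energy, the first reaction's barrier in kcal/mol reads 75.9 (electronic energy), 70.4 (zero-point energy added), 70.5 (enthalpy), 70.2 (free energy, harmonic, 1 atm), 70.4 (free energy, low modes after Grimme, 1 M).

Now the right-hand drawing. Again one molecule goes in, `C[C:10]1=[CH:7][CH:14](O)[NH:3][O:6]1`, and here it is a ring. Going round we meet O6, C10, C7, C14 and N3, five ring atoms, with N3 bonded to O6. C10 carries a methyl group and is doubly bonded to C7. C7 bears one hydrogen. C14 bears a hydroxyl group and one hydrogen, and N3 bears one hydrogen. The bonds to hydrogen come to seven: three in the methyl group, and one each on C7, C14, N3 and the hydroxyl oxygen.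

Two ring bonds break: C10-O6 breaks and C14-C7 breaks. No bond forms. The reacting atoms form a ring of five. The cut leaves C10 and C7 in one fragment and C14, N3 and O6 in the other. `C[C:10]#[CH:7]` is propyne: where the drawing had a double bond between C10 and C7 it now has a triple bond, and the methyl group is still on C10. `[H]/[O+]=[CH:14]\[NH:3][O-:6]` is drawn with formal charges: the hydroxyl oxygen, still holding its hydrogen, is doubly bonded to C14 and carries the plus, while O6, bonded to N3 alone, carries the minus. Each of the seven hydrogens stays bonded to the atom that held it at the start.

For the second reaction, in kcal/mol: 72.3 in electronic energy, 68.6 with zero-point energy, 69.3 as an enthalpy, 67.7 as a free energy (harmonic, 1 atm), 67.8 as a free energy (low modes after Grimme, 1 M). Moving the standard state from 1 atm to 1 M leaves both free-energy barriers as they are: in each reaction one species goes in and one saddle point comes out. The low modes' treatment after Grimme moves the first reaction's barrier by about +0.1 and the second's by about +0.1 kcal/mol in the last step, apart from the standard state.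

Now we step back and look at both drawings. Each begins with a single molecule that has a hydroxyl group on carbon and a hydrogen on nitrogen, and each ends with two fragments. In each the changing bonds run round a closed loop of atoms. On the left the loop has six members and one of them is a hydrogen; on the right it has five members, all carbon, nitrogen or oxygen, and it is the ring of the starting material itself. On the left both fragments are drawn neutral; on the right one fragment is drawn with a plus and a minus. On the left a new bond is made; on the right bonds are cut and none is made.

Reading the lists of changing bonds against each other, one or more of the bonds that form or break in the first reaction end at a hydrogen atom, in the second reaction none does; both start from one molecule and end as more than one. For the hydrogen shift and the ring cleavage in turn, the calculation finds that adding zero-point energy moves the first reaction's barrier by -5.5 and the second reaction's by -3.7 kcal/mol: the first reaction's step is the lower by 1.8 kcal/mol. The bond C1-H1 breaks, and in the count of stretches the first reaction has nine modes above 2,500 cm-1 in the reactant and eight at the saddle point; the second has seven and seven; in both the first count equals the number of bonds to hydrogen atoms. Sorted by where the stretches of hydrogen lie, of the two zero-point steps the modes above 2,500 cm-1 give -4.3 in the first reaction and 0.0 kcal/mol in the second, 4.3 kcal/mol apart, the lower in the first reaction; all other modes together give -1.2 in the first and -3.7 kcal/mol in the second. Looking beyond our own two drawings, as in 78 of 100 pairs of this kind, the reaction with a hydrogen among the atoms whose bonds form or break has the lower zero-point step. The modes above 2,500 cm-1 are the stretches of the bonds to hydrogen; in the first reaction the one such bond that breaks has no stretch of that kind at the saddle point: it has become the motion over the barrier, which carries no zero-point energy: so the first reaction's barrier with zero-point energy falls. We place the hydrogen shift next to its relatives: -5.5 kcal/mol is the first reaction's zero-point step; the 624 reactions from one molecule, where a hydrogen goes from carbon to nitrogen, have a median of -3.9, with the first tenth at -4.9 and the last at -3.1 kcal/mol: it lies below the first. Turning to the ring cleavage, among the 206 reactions from one molecule with no hydrogen among the atoms whose bonds form or break, whose changing bonds close a ring of five, the zero-point step has a median of -2.5 and its first and last tenth at -4.4 and -0.4 kcal/mol: the second reaction's, -3.7 kcal/mol, lies between these two tenths. Between the hydrogen shift and the ring cleavage, counted as the first reaction's barrier less the second's, the gap is +3.6 kcal/mol in electronic energy and +2.6 kcal/mol in free energy (low modes after Grimme, 1 M): it has moved by no more than 1.0 kcal/mol.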